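`C/[N+:9]([O-:6])=[CH:5]/c1cccc(Cl)c1.CS[C:7]#[C:2]C`

Look at the two molecules before you look at any energy. On one side you have a carbon-nitrogen double bond: C5 carries one hydrogen and a phenyl ring with chlorine in the meta position, while N9 carries a methyl group and the negatively charged oxygen O6. On the other side you have a carbon-carbon triple bond: C7 carries a methylthio group and C2 carries a methyl group. Here is the step as drawn: `C/[N+:9]([O-:6])=[CH:5]/c1cccc(Cl)c1.CS[C:7]#[C:2]C>>CS[C:7]1=[C:2](C)[C@@H:5](c2cccc(Cl)c2)[N:9](C)[O:6]1`

As drawn, from left to right, this step is a 1,3-dipolar cycloaddition of a nitrone to an alkyne.

What has to change? Two bonds form, C5-C2 and O6-C7. Notice which ends meet: the carbon with the chlorinated ring goes to the carbon with the methyl group, and the oxygen goes to the carbon with the sulfur. C5-N9 drops to a single bond. C2-C7 is a triple bond on the left and a double bond on the right. The product therefore contains a ring of five atoms.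

Now, what is the barrier of this step? You will meet several numbers for one saddle point, all of them correct. How high is it? Counted from where? And what happens when you change the method on the same structures?

From here on, unless the sentence names something else, read every energy as electronic energy at ωB97M-V/def2-TZVP on geometries from B3LYP-D3(BJ)/def2-SVP in the gas phase and every barrier as measured from the separated molecules. For this saddle point the calculation gives a 15.5 kcal/mol barrier in electronic energy above the separated molecules at ωB97M-V/def2-TZVP//B3LYP-D3(BJ)/def2-SVP in the gas phase.

Is there another place to start counting? Yes: the two partners can meet in a complex, and that minimum stands at the reactant end of the path. Start there and you get a 22.0 kcal/mol barrier in electronic energy above the complex of the two partners at ωB97M-V/def2-TZVP//B3LYP-D3(BJ)/def2-SVP in the gas phase. How far apart do the two zeros lie? Counted from the complex of the two partners the barrier in electronic energy at B3LYP-D3(BJ)/def2-SVP in the gas phase is 9.6 kcal/mol higher than counted from the separated molecules. Keep basis-set superposition in mind: with a double-zeta basis, partners that sit close use each other's basis functions, so the complex and the saddle point both come out a few kcal/mol too low relative to the separated molecules.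

Now put the zero back at the separated molecules, keep the structures as they are, and change only the method. What do you get? On the geometries optimised at B3LYP-D3(BJ)/def2-SVP, the saddle point's and those of the minima on both sides, the barrier in electronic energy above the separated molecules in the gas phase comes to 10.1 kcal/mol at B3LYP-D3(BJ)/def2-SVP, 20.0 kcal/mol at B3LYP/6-31G(d), 9.3 kcal/mol at PBE0-D3(BJ)/def2-SVP, 18.4 kcal/mol at ωB97X-D/def2-TZVP and 15.5 kcal/mol at ωB97M-V/def2-TZVP.

Take the level that produced the geometries as your reference and go through the others one at a time. Set against B3LYP-D3(BJ)/def2-SVP, B3LYP/6-31G(d)//B3LYP-D3(BJ)/def2-SVP raises the barrier, counted from the separated molecules, by 9.9 kcal/mol; both barriers are in electronic energy in the gas phase. Go on down the row: set against B3LYP-D3(BJ)/def2-SVP, PBE0-D3(BJ)/def2-SVP//B3LYP-D3(BJ)/def2-SVP moves the barrier, counted from the separated molecules, by 0.8 kcal/mol: the two values count as about the same; both barriers are in electronic energy in the gas phase. And the remaining comparison? Set against B3LYP-D3(BJ)/def2-SVP, ωB97X-D/def2-TZVP//B3LYP-D3(BJ)/def2-SVP raises the barrier, counted from the separated molecules, by 8.3 kcal/mol; both barriers are in electronic energy in the gas phase.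

Where does the step lead, once the ring has closed? The step has a reaction energy that comes to -40.4 kcal/mol in electronic energy between the minima at the two ends of the path at ωB97M-V/def2-TZVP//B3LYP-D3(BJ)/def2-SVP in the gas phase. The same step has a reaction energy that comes to -33.7 kcal/mol in electronic energy between the minima at the two ends of the path at B3LYP-D3(BJ)/def2-SVP in the gas phase.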